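`CCC(C)(C)[C:9]#[CH:3].C[S:2][OH:5]>>CCC(C)(C)[C:9](=[CH2:3])[S@:2](C)=[O:5]`

`COC(=O)OC(C)(C)[C:9]#[CH:3].C[S:2][OH:5]>>COC(=O)OC(C)(C)[C:9](=[CH2:3])[S@@:2](C)=[O:5]`

The two reactions shown share their class: either one, taken from left to right as drawn, is a syn addition of a sulfenic acid to an alkyne over five centres, giving the vinyl sulfoxide.

In the ethyl member and the methoxycarbonyloxy member alike, the left-hand side holds one sulfenic acid, with a methyl group on S2 and the hydrogen H5 on O5, beside a terminal alkyne, whose triple bond joins C3, which bears a hydrogen, to C9. The right-hand side of each holds one molecule, the vinyl sulfoxide. In it, C9 carries S2, and C3 is a methylene end that carries the former H5. Two bonds are new on the right-hand side, C3-H5 and C9-S2, and O5-H5 is gone. C3-C9, triple on the left-hand side, is drawn double on the right-hand side, and the single link between sulfur and oxygen is drawn double as well. The one group that is changed is the ethyl group of the ethyl member, which the methoxycarbonyloxy member replaces by a methoxycarbonyloxy group, bound through its oxygen. On each side, this group stands on the quaternary carbon bonded to C9. It stands on none of the atoms whose bonds change and next to none of them: it is further off, one carbon away from C9.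

What is compared throughout is the reaction energy at B3LYP-D3(BJ)/def2-SVP in the gas phase; the four numbers rest on the structures optimised at B3LYP-D3(BJ)/def2-SVP, on which the harmonic frequencies are computed at the same level; for both members the reaction energy is taken between the separate, relaxed molecules of the two sides, right-hand side less left-hand side; lower means further towards the negative; at 1.0 kcal/mol or less apart, two reaction energies are too close to call; a molecule's zero-point-corrected energy takes in, beside the electronic energy, the energy that its harmonic vibrations keep at absolute zero.

Taken in electronic energy, the reaction energy is -24.9 kcal/mol in the ethyl member's case and -29.9 kcal/mol in the methoxycarbonyloxy member's: the methoxycarbonyloxy member is lower in reaction energy by 5.0 kcal/mol.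

The ethyl member has a reaction energy of -21.9 kcal/mol in the zero-point-corrected energy, the methoxycarbonyloxy member one of -27.0 kcal/mol, so that the methoxycarbonyloxy member lies 5.1 kcal/mol lower.

The difference, the methoxycarbonyloxy member's reaction energy less the ethyl member's, is what a formal exchange would cost or give: the methoxycarbonyloxy member's reaction forwards together with the ethyl member's backwards.

The step from electronic energy to the zero-point-corrected energy changes the reaction energy of the ethyl member by +3.0 kcal/mol and that of the methoxycarbonyloxy member by +2.9 kcal/mol; with its sign, the difference is -5.0 kcal/mol before and -5.1 kcal/mol after the change, 0.1 kcal/mol apart.

From 172 reactions of this class 217 pairs were formed and counted: one reaction energy shifts by 2.9 kcal/mol and a pair's difference by 0.1 kcal/mol (median sizes); in eight pairs out of ten the difference changes by 0.2 kcal/mol at most; of 144 pairs with a lower member in electronic energy, that member is still the lower in the zero-point-corrected energy in 143, the other one in none, and the call is too close in 1; this pair was itself counted.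

On a further pair from this class, estimate the difference in the zero-point-corrected energy by the one in electronic energy; eight times out of ten the two lie within 0.2 kcal/mol; the lower member stays the lower in 143 of 144 pairs that can be ranked; for a single reaction energy the median shift is 2.9 kcal/mol, two times the difference's 0.1 kcal/mol or more; the counts compare one setting with the other and give no verdict on the harmonic treatment.

For this pair the rule is off by 0.1 kcal/mol, a miss within the 0.2 kcal/mol that covers eight pairs in ten; in electronic energy as in the zero-point-corrected energy, the lower reaction energy belongs to the methoxycarbonyloxy member.

How often such an estimate holds was counted on some computed cases of the class; for further cases it may hold less often.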